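A: Start from the drawing, `CC(C)(C)/[CH:7]=[CH:1]/[CH2:3][O:6][CH:8]=[CH2:2]`. A tert-butyl group sits on C7, one end of the alkene made of C7 and C1. C1 carries the methylene C3, and C3 is bound to the ether oxygen O6. On the other side of O6 stands a vinyl group, C8 and then the terminal methylene C2.

B: So two alkenes, linked through C3 and O6. What does the product ask for?

A: In `CC(C)(C)[C@H:7]([CH2:2][CH:8]=[O:6])[CH:1]=[CH2:3]` the new bond C2-C7 forms and O6-C3 breaks. C8-O6 rises to a double bond, which gives the aldehyde. C3-C1 rises to a double bond, the new vinyl group. C2-C8 drops to a single bond, and C1-C7 drops to a single bond. C7 ends as a stereocentre that bears the tert-butyl group.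

B: And the arrangement at the saddle point?

A: There the reacting atoms form a ring of six atoms, and the calculation finds it as a boat.

B: Then the open questions. How high is the barrier, and how does the number differ among the levels applied to this saddle point? Give me the convention before any energy.

A: The convention is this: barriers are counted from the reactant at its lowest located minimum; unless something else is named they are given in electronic energy, in the gas phase, at B3LYP-D3(BJ)/def2-SVP.

B: Go on, the geometry's own level and then the others.

A: With those conventions, the barrier in electronic energy above the reactant at its lowest located minimum in the gas phase, always with the saddle point and the minima on both sides as optimised at B3LYP-D3(BJ)/def2-SVP, comes to 31.4 kcal/mol at B3LYP-D3(BJ)/def2-SVP, 35.1 kcal/mol at B3LYP/def2-SVP, 33.7 kcal/mol at PBE0-D3(BJ)/def2-TZVP and 38.8 kcal/mol at ωB97X-D/def2-SVP.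

B: Which part belongs to the dispersion term?

A: For that comparison, at B3LYP-D3(BJ)/def2-SVP, in electronic energy, the D3(BJ) dispersion term lowers the barrier, counted from the reactant at its lowest located minimum, by 3.7 kcal/mol.

B: And the next level by name?

A: Here, in electronic energy in the gas phase, the change from B3LYP-D3(BJ)/def2-SVP to PBE0-D3(BJ)/def2-TZVP//B3LYP-D3(BJ)/def2-SVP raises the barrier, counted from the reactant at its lowest located minimum, by 2.2 kcal/mol.

B: That leaves one level.

A: For it, in electronic energy in the gas phase, the change from B3LYP-D3(BJ)/def2-SVP to ωB97X-D/def2-SVP//B3LYP-D3(BJ)/def2-SVP raises the barrier, counted from the reactant at its lowest located minimum, by 7.3 kcal/mol.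

B: What about the reaction energy at the geometry's own level?

A: The computed result is a -13.0 kcal/mol reaction energy in electronic energy between the separate, relaxed molecules of the two sides at B3LYP-D3(BJ)/def2-SVP in the gas phase.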